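The bonds to be made and broken are read from `c1co[c:9]([B:3]2OCCO2)c1.C1CC1[C:1](=[O:7])[OH:5]>>c1co[cH:9]c1.C1CO[B:3]([O:7][C:1](C2CC2)=[O:5])O1`: B3-O7 and C9-H5 form, and B3-C9 and H5-O5 break. As drawn, from left to right, this step is a protonolysis of a carbon-boron bond by a carboxylic acid through a six-membered ring.

On the left, C9 is the ring carbon beside the oxygen of the furan ring. It carries B3, which belongs to a five-membered ring with two oxygens and two methylene carbons. The second molecule is a carboxylic acid on a cyclopropane ring: C1 holds O7 by a double bond and O5 by a single bond, and O5 carries H5. On the right, the former H5 stands on C9, so the furan ring has a hydrogen in the place of boron. B3 keeps its two ring oxygens and now holds O7. C1-O7 drops to a single bond, and O5-C1 rises to a double bond. At the saddle point the reacting atoms B3, C9, H5, O5, C1 and O7 form a ring of six atoms.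

The saddle point and the minima on both sides were optimised at B3LYP-D3(BJ)/def2-SVP in the gas phase, and every other level named below is a single point on those geometries. What does going from that level to each of the others do to the barrier? How high is the barrier at each level? And what reaction energy does each level give for the same two sides? Unless the sentence names something else, read every energy as electronic energy at B3LYP-D3(BJ)/def2-SVP in the gas phase and every barrier as measured from the separated molecules.

The shifts come ahead of the barriers themselves. The series opens with the level that shares its basis set with the geometry's own: set against B3LYP-D3(BJ)/def2-SVP, B3LYP/def2-SVP//B3LYP-D3(BJ)/def2-SVP raises the barrier, counted from the separated molecules, by 6.8 kcal/mol; both barriers are in electronic energy in the gas phase. A level with another functional and another basis set stands next: set against B3LYP-D3(BJ)/def2-SVP, M06-2X/6-31G(d)//B3LYP-D3(BJ)/def2-SVP raises the barrier, counted from the separated molecules, by 2.0 kcal/mol; both barriers are in electronic energy in the gas phase. The two remaining levels share one basis set, and the first of them comes now: set against B3LYP-D3(BJ)/def2-SVP, PBE0-D3(BJ)/def2-TZVP//B3LYP-D3(BJ)/def2-SVP raises the barrier, counted from the separated molecules, by 3.3 kcal/mol; both barriers are in electronic energy in the gas phase. The series closes with the second: set against B3LYP-D3(BJ)/def2-SVP, ωB97X-D/def2-TZVP//B3LYP-D3(BJ)/def2-SVP raises the barrier, counted from the separated molecules, by 8.5 kcal/mol; both barriers are in electronic energy in the gas phase.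

How high, then, does the saddle point stand at each of these levels? The barrier in electronic energy above the separated molecules in the gas phase, always with the saddle point and the minima on both sides as optimised at B3LYP-D3(BJ)/def2-SVP, comes to 8.6 kcal/mol at B3LYP-D3(BJ)/def2-SVP, 15.4 kcal/mol at B3LYP/def2-SVP, 10.6 kcal/mol at M06-2X/6-31G(d), 11.9 kcal/mol at PBE0-D3(BJ)/def2-TZVP and 17.1 kcal/mol at ωB97X-D/def2-TZVP.

The right-hand side consists of `c1ccoc1` and `O=C(OB1OCCO1)C1CC1`, and the left-hand side of `c1coc(B2OCCO2)c1` and `O=C(O)C1CC1`. Between these two sides the calculation finds a -13.4 kcal/mol reaction energy between the separate, relaxed molecules of the two sides, in electronic energy at B3LYP-D3(BJ)/def2-SVP in the gas phase. In the same order of levels, next comes a -13.7 kcal/mol reaction energy between the separate, relaxed molecules of the two sides, in electronic energy at B3LYP/def2-SVP//B3LYP-D3(BJ)/def2-SVP in the gas phase. The series continues with a -17.3 kcal/mol reaction energy between the separate, relaxed molecules of the two sides, in electronic energy at M06-2X/6-31G(d)//B3LYP-D3(BJ)/def2-SVP in the gas phase. Then stands a -11.0 kcal/mol reaction energy between the separate, relaxed molecules of the two sides, in electronic energy at PBE0-D3(BJ)/def2-TZVP//B3LYP-D3(BJ)/def2-SVP in the gas phase. The last entry is a -12.0 kcal/mol reaction energy between the separate, relaxed molecules of the two sides, in electronic energy at ωB97X-D/def2-TZVP//B3LYP-D3(BJ)/def2-SVP in the gas phase.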